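Which bonds have to be made and broken to carry `C1COC([C:5](COC/[CH:7]=[CH:9]/[CH:3]=[CH2:6])=[CH2:8])O1>>C1COC([C@@:5]23COC[C@@H:7]2[CH:9]=[CH:3][CH2:6][CH2:8]3)O1` from left to right?

As drawn, from left to right, this step is an intramolecular Diels-Alder reaction.

Two bonds form: C6-C8 and C7-C5. No bond is lost outright, and every pair of atoms joined in the reactant stays joined in the product. The other changes are changes of order. C3-C9 rises to a double bond. C6-C3 drops to a single bond, C9-C7 drops to a single bond, and C8-C5 drops to a single bond.

What does the reactant carry at these atoms? The diene is the four-carbon run C7, C9, C3, C6, with double bonds at C9-C7 and C6-C3 and a single bond at C3-C9. C6 is a methylene end, C3 and C9 bear one hydrogen each, and C7 bears one hydrogen and the linking chain. The second reacting part is the double bond C8-C5. C8 is a methylene end. C5 bears no hydrogen; its two substituents are the linking chain and a dioxolane ring, attached through the ring carbon that stands between the two oxygens.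

What joins the two reacting parts? A chain of three atoms runs from C5 to C7: a methylene, an ether oxygen and a methylene.

What is new in the product? Two rings share the C7-C5 bond. One is a six-membered carbocycle with its double bond at C3-C9. The other is a five-membered ring holding the ether oxygen. C5 now bears four carbons, and C7 keeps its hydrogen.

Both barriers are electronic energies in the gas phase, counted from the reactant at its lowest located minimum, on geometries from B3LYP-D3(BJ)/def2-SVP.

The barrier of this step: 24.1 kcal/mol at M06-2X/def2-TZVP; 24.1 kcal/mol at ωB97M-V/def2-TZVP; the move, 0.0 kcal/mol.

Of its class 329 steps are computed alike: for them that move has a median of +0.2 kcal/mol, and eight of ten lie between -0.2 kcal/mol and +0.7 kcal/mol: this step lies inside that span.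

Between M06-2X/def2-TZVP and ωB97M-V/def2-TZVP the class's median move is small, +0.2 kcal/mol: on a next step of this class computed alike it is the allowance that counts: 0.5 kcal/mol around the barrier at M06-2X/def2-TZVP with the median added, as in eight of ten or more of these steps.

For this step too the sum came within the allowance: 24.3 kcal/mol, 0.2 kcal/mol from its barrier at ωB97M-V/def2-TZVP.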